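The question is what the step `Br[C:6]#[N+:2][O-:7].CC/[CH:4]=[CH:9]/C=O>>CC[C@@H:4]1[O:7][N:2]=[C:6](Br)[C@H:9]1C=O` builds, and which bonds between its labelled atoms are new or gone. Bromine sits on C6 of the nitrile oxide, and C6 is triply bonded to N2, which bears O7; as drawn, N2 carries the formal plus charge and O7 the formal minus charge. In the other reactant, an aldehyde, an ethyl group sits on C4 and the carbonyl group on C9, trans across the double bond C9-C4, and each of these two carbons has one hydrogen. The step drawn here, read from left to right, is a 1,3-dipolar cycloaddition of a nitrile oxide to an alkene. The product is a neutral isoxazoline, a ring of five atoms in the order O7, N2, C6, C9, C4. Two bonds form: C6-C9 joins the bromine-bearing carbon to the carbon with the carbonyl group, and O7-C4 joins the oxygen to the carbon with the ethyl group. No atom leaves either partner. C6-N2, triple on the left, is a double bond on the right, and C9-C4 drops to a single bond. C4 and C9 are stereocentres in the product, each drawn with a defined configuration. The comparison is of electronic energies in the gas phase; by reaction energy is meant the difference between the separate, relaxed molecules of the two sides; both levels are run on one set of geometries, from B3LYP-D3(BJ)/def2-SVP. This step's reaction energy is -46.4 kcal/mol at B3LYP-D3(BJ)/def2-SVP and -53.4 kcal/mol at ωB97M-V/def2-TZVP, a shift of -7.0 kcal/mol. In this class, with 1,539 steps counted, the shift has a median of -7.2 kcal/mol, eight of ten from -9.6 kcal/mol to -5.8 kcal/mol; this step, one of those counted, lies inside that span. Given a further step of the class, take 7.2 kcal/mol off its reaction energy at B3LYP-D3(BJ)/def2-SVP to estimate the one at ωB97M-V/def2-TZVP, allowing 2.4 kcal/mol (how far that span reaches from its median); it is the shift's spread that the margin measures: how near either level comes to the true value is another matter. Worked on this step, -46.4 kcal/mol less 7.2 kcal/mol makes -53.6 kcal/mol, against -53.4 kcal/mol at ωB97M-V/def2-TZVP, a gap of 0.2 kcal/mol, inside the margin.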